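`C=[C:7]=[C:9]([C-:2]=[NH2+:6])[C:1](C)=O`

Let us put the bonds on the board, then the molecule around them. One bond has to be made: C1-C2 forms. One has to go: C1-C9 breaks. C1 is the carbonyl carbon of the acetyl group, so what we are drawing is an acetyl group that leaves one carbon and lands on its neighbour.

Here is the starting structure with its labels, `C=[C:7]=[C:9]([C-:2]=[NH2+:6])[C:1](C)=O`, and here is where it ends, `C=[C:7]=[C:9]=[C:2]([C:1](C)=O)[NH2:6]`. In the reactant C9 carries three things: the allene carbon C7, the acetyl carbon C1, and C2. C2 is drawn with a negative formal charge and a double bond to N6, which is drawn with the positive one. In the product both formal charges are gone, N6 is a plain amino nitrogen on C2, and C2 now holds the acetyl group. In the drawing C2-N6 drops to a single bond and C2-C9 rises to a double bond, so the chain of cumulated double bonds is extended by one carbon.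

C2 and C9 are bonded throughout, and C1 is in contact with both while it moves. The three reacting atoms therefore close a ring of three at the transition state.

What do we want to know? Where on the path does the transition state lie? How long are C1-C2 and C1-C9 there, and how much bond is in each? How high is the climb? And where does the system stand at the product end?

Two conventions go up in the corner of the board. For the bonds, the bond orders are of Wiberg's kind, in the IAO basis. For the energies, unless something else is named, an energy here is an electronic energy at B3LYP-D3(BJ)/def2-SVP in the gas phase, and a barrier is counted from the minimum at the reactant end of the path.

Now we walk along the path. As for its shape, the path runs in one stage. We stop at the top and look at the triangle of C1, C2 and C9, where the calculation gives the following: at 50% of the stretch of the path in which the bonds change the electronic energy at B3LYP-D3(BJ)/def2-SVP in the gas phase is 31.8 kcal/mol above the minimum at the reactant end of the path, with C1-C2 at 1.93 Å (bond order 0.42), C1-C9 at 1.80 Å (0.51). On the location of that top, judged by how far the bond changes have come, the transition state is central.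

The two bonds to C1 each have a midpoint that we can mark on the path. For the bond being made, C1-C2 is half changed at 55% of the stretch of the path in which the bonds change. For the bond being given up, C1-C9 is half changed at 51% of that stretch.

That leaves the height of the climb. The calculation gives a 31.8 kcal/mol barrier in electronic energy above the minimum at the reactant end of the path at B3LYP-D3(BJ)/def2-SVP in the gas phase. On the same geometries, a second functional gives a 36.5 kcal/mol barrier in electronic energy above the minimum at the reactant end of the path at ωB97M-V/def2-TZVP//B3LYP-D3(BJ)/def2-SVP in the gas phase.

Then we go on to the product end and look again at the two distances from C1 and at the energy: at 98% of the stretch of the path in which the bonds change the electronic energy at B3LYP-D3(BJ)/def2-SVP in the gas phase is -7.0 kcal/mol above the minimum at the reactant end of the path, with C1-C2 at 1.54 Å (bond order 0.92), C1-C9 at 2.24 Å (0.06).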